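Notes to self on one fluoride elimination, two rings. The 3-fluorophenyl member is `Fc1cccc([C@H:5]([F:1])[CH2:4][SiH3:6])c1`: C5 carries F1, a hydrogen and the ring, and its neighbour C4 carries the silyl group with Si6. As a reaction it reads `Fc1cccc([C@H:5]([F:1])[CH2:4][SiH3:6])c1>>Fc1cccc([CH:5]=[CH2:4])c1.[F:1][SiH3:6]`. Si6-F1 forms, Si6-C4 breaks, C5-F1 breaks, and C4-C5 rises to a double bond. The 2-pyridyl member, `c1ccc([C@H:5]([F:1])[CH2:4][SiH3:6])nc1`, has the identical chain and the identical bond changes. The one thing changed is the ring, and it sits directly on C5, an atom that loses a bond. In the 3-fluorophenyl ring the fluorine stands meta to the carbon holding C5. In the 2-pyridyl ring the nitrogen stands right next to that carbon.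

The forecaster pictured a polarised transition state with partial positive charge on C5. It reasoned that the question would be which ring could tolerate that charge. It thought a meta fluorine would withdraw through the bonds alone and would leave the conjugation with C5 in place. The forecaster argued that the ring nitrogen would withdraw strongly and would make the charge harder to carry. It expected the 3-fluorophenyl member to have the lower barrier, and it guessed a definite gap between the two.

Unless something else is named, an energy here is an electronic energy at ωB97M-V/def2-TZVP on geometries from B3LYP-D3(BJ)/def2-SVP in the gas phase, and a barrier is counted from the reactant at its lowest located minimum. On the ordering of the two barriers, the blind forecast that the 3-fluorophenyl member would have the lower barrier holds: the barrier in electronic energy above the reactant at its lowest located minimum at ωB97M-V/def2-TZVP//B3LYP-D3(BJ)/def2-SVP in the gas phase for the 2-pyridyl member, 32.9 kcal/mol, is higher than that for the 3-fluorophenyl member, 30.7 kcal/mol. The blind forecast of 2.0 kcal/mol for the gap by which the 3-fluorophenyl member would lie below the other, both barriers taken in electronic energy above the reactant at its lowest located minimum at ωB97M-V/def2-TZVP//B3LYP-D3(BJ)/def2-SVP in the gas phase, came out 0.2 kcal/mol too small, which counts as a hit. Set member against member, the barrier in electronic energy above the reactant at its lowest located minimum at ωB97M-V/def2-TZVP//B3LYP-D3(BJ)/def2-SVP in the gas phase of the 3-fluorophenyl member lies 2.2 kcal/mol below that of the 2-pyridyl member.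

Now to each transition state, with the ring change in mind. The charges are IAO charges and the bond orders are of Wiberg's kind, in the IAO basis, at B3LYP-D3(BJ)/def2-SVP. The varied group stands on C5. The bond to ask about next is C5-F1, set beside Si6-C4. At the transition state of the 3-fluorophenyl member, C5-F1 is further along than Si6-C4. Likewise, C5-F1 is further along than Si6-C4 at the transition state of the 2-pyridyl member. Next, Si6-F1 and the charges on the reacting atoms come in beside those two bonds: the two members are about the same in the share of its change in bond order that Si6-F1 has made, the share of its change in bond order that Si6-C4 has made, the share of its change in bond order that C5-F1 has made, the charge on Si6, the charge on C4, the charge on C5 and the charge on F1, all at the transition state. As for where the saddle point sits on the path, the transition state is central in both members.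

Then the far end of the step, with the alkene and the fluorosilane apart. Here the reaction energy in electronic energy between the separate, relaxed molecules of the two sides at ωB97M-V/def2-TZVP//B3LYP-D3(BJ)/def2-SVP in the gas phase for the 3-fluorophenyl member, -14.2 kcal/mol, is lower than that for the 2-pyridyl member, -12.8 kcal/mol. One check remains, on how far the barrier gap hangs on the method: the barrier in electronic energy above the reactant at its lowest located minimum at B3LYP-D3(BJ)/def2-SVP in the gas phase for the 2-pyridyl member, 34.8 kcal/mol, is higher than that for the 3-fluorophenyl member, 32.0 kcal/mol.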